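A: The bonds to name in `C[C@@H:8]1[CH:7]=[C:9](c2ccc([N+](=O)[O-])cc2)[CH2:1][O:5][C:6]1=O>>C/[CH:8]=[CH:7]/[C:9](c1ccc([N+](=O)[O-])cc1)=[CH2:1].O=[C:6]=[O:5]` are C8-C6 and C1-O5, and each breaks. Both lie in the six-membered ring of the reactant, which runs C8, C7, C9, C1, O5, C6.

B: And what is made?

A: C8-C7 rises to a double bond, C9-C1 rises to a double bond and O5-C6 rises to a double bond, while C7-C9 drops to a single bond. C6 leaves with O5 and its carbonyl oxygen as carbon dioxide. The rest is the diene, with the methyl group on C8 and the nitrophenyl ring on C9.

A: As drawn, from left to right, this step is a retro-hetero-Diels-Alder loss of carbon dioxide from a 3,6-dihydro-2-pyranone to a diene.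

B: Which structures do the energies stand on?

A: The saddle point and the minima on both sides were optimised at B3LYP-D3(BJ)/def2-SVP. Every other level here is a single point on those structures.

B: Then what is open: how high is the saddle point over the reactant, what separates the two sides, and how far do those numbers differ from level to level?

A: Unless something else is named, an energy here is an electronic energy at B3LYP-D3(BJ)/def2-SVP in the gas phase, and a barrier is counted from the reactant at its lowest located minimum. For the climb to the saddle point, the calculation gives a barrier in electronic energy above the reactant at its lowest located minimum at B3LYP-D3(BJ)/def2-SVP in the gas phase that comes to 39.7 kcal/mol.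

B: And the two sides of the step?

A: Between them stands a 0.8 kcal/mol reaction energy in electronic energy between the separate, relaxed molecules of the two sides at B3LYP-D3(BJ)/def2-SVP in the gas phase.

B: Next the basis set: what comes of B3LYP-D3(BJ)/def2-TZVP?

A: The single point on the saddle point carries a barrier in electronic energy above the reactant at its lowest located minimum at B3LYP-D3(BJ)/def2-TZVP//B3LYP-D3(BJ)/def2-SVP in the gas phase that comes to 36.8 kcal/mol. The two sides show a -6.2 kcal/mol reaction energy in electronic energy between the separate, relaxed molecules of the two sides at B3LYP-D3(BJ)/def2-TZVP//B3LYP-D3(BJ)/def2-SVP in the gas phase.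

B: And the shift against the level of the geometry?

A: Going from B3LYP-D3(BJ)/def2-SVP to B3LYP-D3(BJ)/def2-TZVP//B3LYP-D3(BJ)/def2-SVP, in electronic energy in the gas phase, lowers the barrier, counted from the reactant at its lowest located minimum, by 2.9 kcal/mol.

B: Now another functional: what comes of ωB97X-D/def2-TZVP?

A: Its single point on the saddle point carries a barrier in electronic energy above the reactant at its lowest located minimum at ωB97X-D/def2-TZVP//B3LYP-D3(BJ)/def2-SVP in the gas phase that comes to 44.5 kcal/mol. For the two sides there is a -2.3 kcal/mol reaction energy in electronic energy between the separate, relaxed molecules of the two sides at ωB97X-D/def2-TZVP//B3LYP-D3(BJ)/def2-SVP in the gas phase.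

B: The shift once more?

A: Going from B3LYP-D3(BJ)/def2-SVP to ωB97X-D/def2-TZVP//B3LYP-D3(BJ)/def2-SVP, in electronic energy in the gas phase, raises the barrier, counted from the reactant at its lowest located minimum, by 4.9 kcal/mol.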